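The drawing `C[N+:4](=[CH2:8])[N-:1]C(=O)C(F)(F)F.CC(=O)O[CH:5]=[CH2:2]>>CC(=O)O[C@@H:5]1[CH2:8][N:4](C)[N:1](C(=O)C(F)(F)F)[CH2:2]1` places the groups plainly. N4 bears a methyl group and a formal positive charge and is doubly bonded to C8, a methylene end. N1, next to it, carries the formal negative charge and the trifluoroacetyl group. In the second molecule, C5 bears the acetoxy group through oxygen, and C2 is a methylene end. Two bonds form, C8-C5 and N1-C2. C8-N4 drops to a single bond, and C5-C2 drops to a single bond. The drawn product carries a five-membered ring with two adjacent nitrogens.

As drawn, from left to right, this step is a 1,3-dipolar cycloaddition of an azomethine imine to an alkene.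

The saddle point of this step has the endo shape, with the acetoxy group as the reference group. It and the minima on both sides were optimised at B3LYP-D3(BJ)/def2-SVP in the gas phase, and each other level in this discussion is a single point on those geometries. How high is the barrier at the level of the geometry? What do other levels give on the same structures, and what becomes of the reaction energy?

The level is B3LYP-D3(BJ)/def2-SVP in the gas phase, the energies are given in electronic energy and a barrier is counted from the separated molecules, unless something else is named. For the step itself the calculation arrives at a 4.9 kcal/mol barrier at B3LYP-D3(BJ)/def2-SVP in the gas phase, in electronic energy, above the separated molecules. A change of basis set alone leads to the next level, which assigns the saddle point a 4.4 kcal/mol barrier at B3LYP-D3(BJ)/6-31G(d)//B3LYP-D3(BJ)/def2-SVP in the gas phase, in electronic energy, above the separated molecules. Another functional on the basis set of the geometry's level brings an 8.1 kcal/mol barrier at ωB97X-D/def2-SVP//B3LYP-D3(BJ)/def2-SVP in the gas phase, in electronic energy, above the separated molecules. The last level differs in both functional and basis set, and there the calculation reports an 11.6 kcal/mol barrier at ωB97M-V/def2-TZVP//B3LYP-D3(BJ)/def2-SVP in the gas phase, in electronic energy, above the separated molecules.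

Now the reaction energies, level by level. The level of the geometry yields a -46.0 kcal/mol reaction energy at B3LYP-D3(BJ)/def2-SVP in the gas phase, in electronic energy, between the separate, relaxed molecules of the two sides. With the change of basis set the figure is a -46.5 kcal/mol reaction energy at B3LYP-D3(BJ)/6-31G(d)//B3LYP-D3(BJ)/def2-SVP in the gas phase, in electronic energy, between the separate, relaxed molecules of the two sides. The second functional comes to a -54.0 kcal/mol reaction energy at ωB97X-D/def2-SVP//B3LYP-D3(BJ)/def2-SVP in the gas phase, in electronic energy, between the separate, relaxed molecules of the two sides. The last level comes to a -47.5 kcal/mol reaction energy at ωB97M-V/def2-TZVP//B3LYP-D3(BJ)/def2-SVP in the gas phase, in electronic energy, between the separate, relaxed molecules of the two sides.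

How far does each barrier lie from that of the geometry's own level? Taking the levels in the same order, from B3LYP-D3(BJ)/def2-SVP to B3LYP-D3(BJ)/6-31G(d)//B3LYP-D3(BJ)/def2-SVP the barrier, counted from the separated molecules, moves by 0.5 kcal/mol: the two values count as about the same; both barriers are in electronic energy in the gas phase. Next, from B3LYP-D3(BJ)/def2-SVP to ωB97X-D/def2-SVP//B3LYP-D3(BJ)/def2-SVP the barrier, counted from the separated molecules, rises by 3.2 kcal/mol; both barriers are in electronic energy in the gas phase. Finally, from B3LYP-D3(BJ)/def2-SVP to ωB97M-V/def2-TZVP//B3LYP-D3(BJ)/def2-SVP the barrier, counted from the separated molecules, rises by 6.7 kcal/mol; both barriers are in electronic energy in the gas phase.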